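`[N-:5]=[N+:9]=[O:4].C[Si](C)(C)/[CH:3]=[CH:1]/C`

The ring in which the bonds change has five atoms at the saddle point: O4, N9, N5, C1 and C3. They come from two molecules, and the reaction as drawn is `[N-:5]=[N+:9]=[O:4].C[Si](C)(C)/[CH:3]=[CH:1]/C>>C[Si](C)(C)[C@@H:3]1[O:4][N:9]=[N:5][C@H:1]1C`.

The step drawn here, read from left to right, is a 1,3-dipolar cycloaddition of nitrous oxide to an alkene.

What are the two molecules? Nitrous oxide, `[N-:5]=[N+:9]=[O:4]`, is an open chain of three atoms. N5 stands at one end with a formal negative charge, N9 in the middle with a formal positive charge, and O4 at the other end; double bonds join N5 to N9 and N9 to O4. The alkene, `C[Si](C)(C)/[CH:3]=[CH:1]/C`, has a double bond between C3 and C1. C3 carries a trimethylsilyl group and a hydrogen, C1 a methyl group and a hydrogen, and the two groups are drawn trans across the double bond.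

Which bonds change? Two bonds form: O4-C3 joins the oxygen end of the chain to the silyl-bearing carbon, and N5-C1 joins the nitrogen end to the methyl-bearing carbon. O4-N9 drops to a single bond, and C3-C1 drops to a single bond.

What is new in the product? The two new bonds close a five-membered ring in `C[Si](C)(C)[C@@H:3]1[O:4][N:9]=[N:5][C@H:1]1C`, and the formal charges are gone. C3 now bears O4, the trimethylsilyl group and a hydrogen; C1 now bears N5, the methyl group and a hydrogen.

The two barriers are taken from the separated molecules; one level serves throughout, B3LYP-D3(BJ)/def2-SVP, for geometries and harmonic frequencies too; free energies are for ideal gases at 1 atm each, 298.15 K; in this class two molecules meet at the saddle point. A Gibbs free energy of activation adds to the electronic barrier the changes in zero-point energy, thermal enthalpy and, times minus the temperature, entropy. +12.1 kcal/mol: that is the correction of this step, whose barrier is 21.7 kcal/mol in electronic energy and 33.8 kcal/mol in free energy. +11.9 kcal/mol is the entropy term by itself: where two molecules moved and turned freely, one unit does so at the saddle point, and the rest has become vibration. The median of the corrections over 284 counted steps of this class is +12.1 kcal/mol; between +11.7 kcal/mol and +12.7 kcal/mol lie four of five; the step told here lies inside that range. On a further step of the class add 12.1 kcal/mol to the electronic barrier and keep a margin of 0.6 kcal/mol: that held in at least four of five counted steps. Checked on this step itself: 33.8 kcal/mol from the rule, 33.8 kcal/mol from the calculation, a distance of 0.0 kcal/mol, inside the margin.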